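Two bonds have to be made in `Clc1ccc([N:6]=[N+:4]=[N-:1])cc1.C/[CH:7]=[CH:9]\C=O>>C[C@H:7]1[N:6](c2ccc(Cl)cc2)[N:4]=[N:1][C@H:9]1C=O`: N6-C7 and N1-C9. As drawn, from left to right, this step is a 1,3-dipolar cycloaddition of an azide to an alkene. The chain of three nitrogens is attached through N6 to a benzene ring, with the chlorine para to N6. On the other partner, C7 carries a methyl group and C9 carries the aldehyde group. As drawn, C7-C9 drops to a single bond, and N6-N4 drops to a single bond as well. The formal charges on N4 and N1 are gone in the product, a ring of five atoms: N6, N4, N1, C9 and C7.

At the saddle point the reacting atoms form a ring of five atoms, and the carbonyl group on C9 is s-cis, its oxygen on the same side of its bond to C9 as the double bond C7-C9. That saddle point and the minima on both sides were optimised at B3LYP-D3(BJ)/def2-SVP. Every other level enters as a single point on those structures. How high is the barrier on them, what does each of the other levels give for this one saddle point, and how far does each number stand from the value at the geometry's own level?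

What follows is electronic energy at B3LYP-D3(BJ)/def2-SVP in the gas phase, with each barrier counted from the separated molecules, wherever nothing else is named. For the saddle point the calculation arrives at a barrier of 11.1 kcal/mol at B3LYP-D3(BJ)/def2-SVP in the gas phase, in electronic energy, above the separated molecules. The first single point assigns it a barrier of 17.9 kcal/mol at B3LYP/6-31G(d)//B3LYP-D3(BJ)/def2-SVP in the gas phase, in electronic energy, above the separated molecules. A change of basis set in the second yields a barrier of 19.4 kcal/mol at B3LYP/def2-SVP//B3LYP-D3(BJ)/def2-SVP in the gas phase, in electronic energy, above the separated molecules. With the other functional named here, the third single point has a barrier of 15.1 kcal/mol at ωB97X-D/def2-SVP//B3LYP-D3(BJ)/def2-SVP in the gas phase, in electronic energy, above the separated molecules. The fourth gives a barrier of 18.8 kcal/mol at ωB97X-D/def2-TZVP//B3LYP-D3(BJ)/def2-SVP in the gas phase, in electronic energy, above the separated molecules.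

Now the reaction energies. For the closed ring, set against the two starting molecules, the calculation has a reaction energy of -22.9 kcal/mol at B3LYP-D3(BJ)/def2-SVP in the gas phase, in electronic energy, between the separate, relaxed molecules of the two sides. The first single point yields a reaction energy of -16.8 kcal/mol at B3LYP/6-31G(d)//B3LYP-D3(BJ)/def2-SVP in the gas phase, in electronic energy, between the separate, relaxed molecules of the two sides. The second assigns a reaction energy of -15.2 kcal/mol at B3LYP/def2-SVP//B3LYP-D3(BJ)/def2-SVP in the gas phase, in electronic energy, between the separate, relaxed molecules of the two sides. The third has a reaction energy of -30.6 kcal/mol at ωB97X-D/def2-SVP//B3LYP-D3(BJ)/def2-SVP in the gas phase, in electronic energy, between the separate, relaxed molecules of the two sides. The fourth gives a reaction energy of -24.8 kcal/mol at ωB97X-D/def2-TZVP//B3LYP-D3(BJ)/def2-SVP in the gas phase, in electronic energy, between the separate, relaxed molecules of the two sides.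

What remains is the distance of each barrier from the geometry's own level, taken in the same order. For the first single point, with B3LYP-D3(BJ)/def2-SVP as the reference, B3LYP/6-31G(d)//B3LYP-D3(BJ)/def2-SVP gives a barrier, counted from the separated molecules, that is 6.8 kcal/mol higher, in electronic energy in the gas phase. For the second, with B3LYP-D3(BJ)/def2-SVP as the reference, B3LYP/def2-SVP//B3LYP-D3(BJ)/def2-SVP gives a barrier, counted from the separated molecules, that is 8.3 kcal/mol higher, in electronic energy in the gas phase. For the third, with B3LYP-D3(BJ)/def2-SVP as the reference, ωB97X-D/def2-SVP//B3LYP-D3(BJ)/def2-SVP gives a barrier, counted from the separated molecules, that is 4.0 kcal/mol higher, in electronic energy in the gas phase. And for the fourth, with B3LYP-D3(BJ)/def2-SVP as the reference, ωB97X-D/def2-TZVP//B3LYP-D3(BJ)/def2-SVP gives a barrier, counted from the separated molecules, that is 7.7 kcal/mol higher, in electronic energy in the gas phase.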